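Question: for the ring closure `C[c:4]1[cH:8]o[c:6](N)[c:9]1O>>C[C:4]1=[C:9](O)[C@@:6]2(N)O[C@H:8]21`, how high is the barrier, and how does the number move when the level of theory is changed while the structures are kept?

Answer. At the saddle point C6 and C8 form a ring of three atoms with the spectator ring oxygen, while the reacting atoms C4, C9, C6 and C8 form a larger ring, and the new bond C6-C8 closes both. To see where those rings come from, read the reactant `C[c:4]1[cH:8]o[c:6](N)[c:9]1O`. It is a five-membered ring of one oxygen and four carbons. C6 and C8 are the two carbons bonded to the ring oxygen; C6 carries the amino group and C8 carries a hydrogen. C9 bears the hydroxy group and C4 bears the methyl group, and these two carbons are bonded to each other on the side of the ring away from the oxygen.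

In the product `C[C:4]1=[C:9](O)[C@@:6]2(N)O[C@H:8]21` C6 is bonded directly to C8, so the oxygen now bridges two carbons that are also joined to each other. The four carbons C4, C9, C6 and C8 make up a four-membered ring. Within it C6-C9 drops to a single bond, and C4-C8 drops to a single bond as well. C9-C4 rises to a double bond. No bond is broken in the drawing; one bond forms and three change their order.

Two things are open. What does it cost to bring C6 and C8 to bonding distance across the ring? And how does the product stand in energy against the reactant? An energy needs a convention, which is this: unless something else is named, an energy here is an electronic energy at B3LYP-D3(BJ)/def2-SVP in the gas phase, and a barrier is counted from the minimum at the reactant end of the path.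

For the climb, the calculation gives an 84.1 kcal/mol barrier in electronic energy above the minimum at the reactant end of the path at B3LYP-D3(BJ)/def2-SVP in the gas phase. For the second question it gives a reaction energy of 61.7 kcal/mol in electronic energy between the minima at the two ends of the path at B3LYP-D3(BJ)/def2-SVP in the gas phase.

Now the other levels, as single points on the same set of structures. Taking away the dispersion term comes first, and the calculation then gives an 83.7 kcal/mol barrier in electronic energy above the minimum at the reactant end of the path at B3LYP/def2-SVP//B3LYP-D3(BJ)/def2-SVP in the gas phase. Stated as a shift, at B3LYP-D3(BJ)/def2-SVP, in electronic energy, the D3(BJ) dispersion term moves the barrier, counted from the minimum at the reactant end of the path, by 0.3 kcal/mol, which counts as about the same. The reaction energy goes with it as a reaction energy of 61.0 kcal/mol in electronic energy between the minima at the two ends of the path at B3LYP/def2-SVP//B3LYP-D3(BJ)/def2-SVP in the gas phase.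

Next in line, the calculation gives an 84.1 kcal/mol barrier in electronic energy above the minimum at the reactant end of the path at M06-2X/def2-TZVP//B3LYP-D3(BJ)/def2-SVP in the gas phase. As a shift, set against B3LYP-D3(BJ)/def2-SVP, M06-2X/def2-TZVP//B3LYP-D3(BJ)/def2-SVP moves the barrier, counted from the minimum at the reactant end of the path, by 0.0 kcal/mol, which counts as about the same, both in electronic energy in the gas phase. For the two ends of the path this level gives a reaction energy of 58.2 kcal/mol in electronic energy between the minima at the two ends of the path at M06-2X/def2-TZVP//B3LYP-D3(BJ)/def2-SVP in the gas phase.

At the remaining level the calculation gives an 82.6 kcal/mol barrier in electronic energy above the minimum at the reactant end of the path at ωB97M-V/def2-TZVP//B3LYP-D3(BJ)/def2-SVP in the gas phase. Its value for the two ends of the path is a reaction energy of 56.7 kcal/mol in electronic energy between the minima at the two ends of the path at ωB97M-V/def2-TZVP//B3LYP-D3(BJ)/def2-SVP in the gas phase. As for the shift of the barrier, set against B3LYP-D3(BJ)/def2-SVP, ωB97M-V/def2-TZVP//B3LYP-D3(BJ)/def2-SVP lowers the barrier, counted from the minimum at the reactant end of the path, by 1.5 kcal/mol, both in electronic energy in the gas phase.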